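`C[C@@H:2]1[CH:4]=[CH:8][CH2:3][O:9][S@:7]1=O`

The ring drawn here has six members. C2 carries a methyl group and is bonded to S7, and S7 bears an exocyclic oxygen as well as the ring oxygen O9. O9 is joined to the methylene carbon C3. Between C2 and C3 on the carbon side lies the ring double bond C4-C8, with C4 next to C2 and C8 next to C3, so each carbon that holds a heteroatom stands beside one end of that double bond.

The step as drawn is `C[C@@H:2]1[CH:4]=[CH:8][CH2:3][O:9][S@:7]1=O>>C/[CH:2]=[CH:4]/[CH:8]=[CH2:3].O=[S:7]=[O:9]`.

The step drawn here, read from left to right, is a retro-hetero-Diels-Alder loss of sulfur dioxide from a sultine to a diene.

The bond changes can be read from the two sides of the arrow. C2-S7 breaks, and C3-O9 breaks. C2-C4 rises to a double bond, C8-C3 rises to a double bond, and C4-C8 drops to a single bond. O9-S7 rises to a double bond, and the sulfur atom leaves carrying both oxygens. The methyl group stays on C2, which becomes one end of the diene, and C3 becomes its methylene end.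

How high is the saddle point between the ring and these two products? What value does each kind of energy assign to that one saddle point? And where do the products lie relative to the ring?

A height needs a convention: barriers are counted from the reactant at its lowest located minimum; unless something else is named they are given in electronic energy, in the gas phase, at ωB97M-V/def2-TZVP//B3LYP-D3(BJ)/def2-SVP. For this ring the calculation finds a barrier in electronic energy above the reactant at its lowest located minimum at ωB97M-V/def2-TZVP//B3LYP-D3(BJ)/def2-SVP in the gas phase that comes to 26.6 kcal/mol.

One and the same saddle point can be quoted as several barriers, each correct for its own kind of energy. With zero-point energy included, the saddle point carries a barrier in electronic energy with zero-point energy above the reactant at its lowest located minimum at ωB97M-V/def2-TZVP//B3LYP-D3(BJ)/def2-SVP in the gas phase that comes to 24.7 kcal/mol. Enthalpy is the next kind, and here the ring faces a barrier in enthalpy above the reactant at its lowest located minimum at ωB97M-V/def2-TZVP//B3LYP-D3(BJ)/def2-SVP in the gas phase that comes to 25.0 kcal/mol.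

The free energy of activation is the difference in Gibbs free energy between the transition state and the reactant, the quantity that enters the rate constant of transition-state theory. The harmonic treatment gives a barrier in free energy (harmonic, 1 atm) above the reactant at its lowest located minimum at ωB97M-V/def2-TZVP//B3LYP-D3(BJ)/def2-SVP in the gas phase that comes to 24.3 kcal/mol. With the low modes handled after Grimme, the calculation arrives at a barrier in free energy (low modes after Grimme, 1 atm) above the reactant at its lowest located minimum at ωB97M-V/def2-TZVP//B3LYP-D3(BJ)/def2-SVP in the gas phase that comes to 24.3 kcal/mol.

The standard state is the remaining choice. The harmonic treatment then gives a barrier in free energy (harmonic, 1 M) above the reactant at its lowest located minimum at ωB97M-V/def2-TZVP//B3LYP-D3(BJ)/def2-SVP in the gas phase that comes to 24.3 kcal/mol. The Grimme treatment of the low modes gives a barrier in free energy (low modes after Grimme, 1 M) above the reactant at its lowest located minimum at ωB97M-V/def2-TZVP//B3LYP-D3(BJ)/def2-SVP in the gas phase that comes to 24.3 kcal/mol.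

The path shows an 8.5 kcal/mol reaction energy in electronic energy between the minima at the two ends of the path at B3LYP-D3(BJ)/def2-SVP in the gas phase.

The step shows a 6.4 kcal/mol reaction energy in electronic energy between the minima at the two ends of the path at ωB97M-V/def2-TZVP//B3LYP-D3(BJ)/def2-SVP in the gas phase.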